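`C[C:6]#[N+:9][N-:4]/[C:3](C)=[N:2]/Cc1ccccc1`

A methyl group sits on C6, a second methyl group sits on C3, and a benzyl group sits on N2, in the reaction as drawn: `C[C:6]#[N+:9][N-:4]/[C:3](C)=[N:2]/Cc1ccccc1>>C[c:6]1[n:9][n:4][c:3](C)[n:2]1Cc1ccccc1`. N9 and N4 carry no substituent on either side of the arrow.

The step drawn here, read from left to right, is a ring closure of an N-imidoyl nitrile imine to a 4H-1,2,4-triazole.

What is the reactant? It holds an open chain of five atoms, running C6, N9, N4, C3, N2. C6 is triple-bonded to N9, and N9 is singly bonded to N4. N9 bears a formal positive charge and N4 a formal negative charge. N4 is singly bonded to C3, and C3 is double-bonded to N2. The methylene carbon of the benzyl group stands on N2 and carries the phenyl ring, which is the one ring in this molecule.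

What is the product? It is a neutral molecule with a five-membered ring in place of the open chain, and the phenyl ring stays outside that ring on its methylene carbon. The ring atoms are the five atoms of the chain, in the same sequence, and the two ends of the chain are now joined. No atom leaves and no hydrogen moves, so reactant and product are isomers.

Which bond forms, and which breaks? One new bond is drawn: C6-N2 forms and closes the ring. No bond is drawn as broken outright, and every atom of the chain keeps its neighbours.

What becomes of the bonds inside the chain? Write the ring with localised bonds. C6-N9 drops to a double bond. N4-C3 rises to a double bond. C3-N2 drops to a single bond. The two formal charges are gone from N9 and N4.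

What do the reacting atoms carry at the end? C6 is bonded to its methyl group, to N9 and to N2. C3 is bonded to its methyl group, to N4 and to N2. N2 is bonded to three atoms: C3, C6 and the methylene carbon of the benzyl group. The bonds within the methyl groups and the benzyl group are drawn alike on both sides.

How far a bond has come means the share that it has made of its change in Wiberg bond order between the path's two ends; energies are electronic, at B3LYP-D3(BJ)/def2-SVP, in the gas phase, counted from the minimum at the reactant end of the path. This step's barrier is 4.8 kcal/mol and its reaction energy -57.8 kcal/mol. The saddle point has C6-N2 at 2.49 Å (bond order 0.18). 11%: so far the forming bond has come at the saddle point; over 39 steps of the class, computed alike, the median is 11%, and the middle eight tenths run from 10% to 12%: this step lies at that median. Of these steps the half with a reaction energy of -50.8 kcal/mol or under has its saddle points at a median of 11%, the other half at 11%: within a point of each other: in this class the two halves do not part; this step is of the more downhill half. Three classes, computed alike and ordered by their median reaction energies, each with that median and, behind it, the median of how far the bonds have come at its saddle points: this step's class, 39 steps: -50.8 kcal/mol, 11%; a [2+2] cycloaddition of two ketenes to a cyclobutane-1,3-dione, 37 steps: -27.5 kcal/mol, 39%; a retro-Diels-Alder loss of an alkyne from a 7-oxanorbornadiene to a furan, 224 steps: +11.2 kcal/mol, 60%. Eight of ten or more of the steps of this step's class keep within one point of its median; allow for as much on a next step of the class.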